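Begin with the groups on the reacting atoms, as you can read them off this drawing: `C/[N+:5]([CH2-:1])=[CH:3]/c1ccc(F)cc1.C[C:9]#[CH:7]>>C[N:5]1[CH2:1][CH:7]=[C:9](C)[C@@H:3]1c1ccc(F)cc1`. The step drawn here, read from left to right, is a 1,3-dipolar cycloaddition of an azomethine ylide to an alkyne. What sits where? On the left, N5 carries a methyl group and the formal positive charge, and it stands between two carbons. C1 is a methylene end with two hydrogens and the formal negative charge. C3 is joined to N5 by a double bond, and it carries one hydrogen and a para-fluorophenyl ring. In the second molecule, C7 is the terminal carbon of the triple bond, with its hydrogen, and C9 carries a methyl group.

Now read the right-hand side. The methylene end C1 is joined to the hydrogen-bearing carbon C7, and the aryl-bearing carbon C3 is joined to the methyl-bearing carbon C9. C1-C7 is a new bond and C3-C9 is a new bond, so two bonds form, and N5, C1, C7, C9 and C3 make a ring of five atoms. C3-N5 drops to a single bond. C7-C9 is drawn triple on the left and double on the right. The drawn ring carries no formal charges, and C3 is now a stereocentre.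

Now follow these atoms along the path. Here the level is B3LYP-D3(BJ)/def2-SVP in the gas phase, energies are told in electronic energy and a barrier is measured from the complex of the two partners, save where something else is named. Bond orders are Wiberg bond orders in the IAO basis.

Look at the pairs C3 with C9 and C1 with C7. 2% into the stretch of the path in which the bonds change, the electronic energy at B3LYP-D3(BJ)/def2-SVP in the gas phase stands at 3.5 kcal/mol above the complex of the two partners; C3-C9 is 2.85 Å long (bond order 0.05), C1-C7 is 2.66 Å long (0.08).

How high is the saddle point on this path? The climb comes out as a barrier of 7.1 kcal/mol at B3LYP-D3(BJ)/def2-SVP in the gas phase, in electronic energy, above the complex of the two partners. Beside it stands a barrier of 8.5 kcal/mol at ωB97M-V/def2-TZVP//B3LYP-D3(BJ)/def2-SVP in the gas phase, in electronic energy, above the complex of the two partners.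

Where on the path does the transition state lie? 26% of the stretch of the path in which the bonds change lies before the transition state. And how far have the two forming bonds come at that point? Early or late is judged here by the bond orders: on average the two forming bonds have come 22% of their way at the transition state (early under 40%, late over 60%), which makes it early; the place on the way, in per cent of the stretch, is a second measure. The path runs in one stage.

Now go past the transition state and look again at C3 with C9 and C1 with C7. 77% into the stretch of the path in which the bonds change, the electronic energy at B3LYP-D3(BJ)/def2-SVP in the gas phase stands at 34.6 kcal/mol below the complex of the two partners; C3-C9 is 2.02 Å long (bond order 0.73), C1-C7 is 1.65 Å long (0.93).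

From the point at 77% of that stretch the energy has 41.0 kcal/mol yet to fall to the minimum at the product end of the path. For the step, the calculation gives a -75.6 kcal/mol reaction energy at B3LYP-D3(BJ)/def2-SVP in the gas phase, in electronic energy, between the minima at the two ends of the path.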